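`C1CC[CH:1]=[N+:9]([O-:6])C1.C[C:4]#[C:5]CO>>C[C:4]1=[C:5](CO)[C@H:1]2CCCC[N:9]2[O:6]1`

`C1CC[CH:1]=[N+:9]([O-:6])C1.CC[C:5]#[C:4]C>>CC[C:5]1=[C:4](C)[O:6][N:9]2CCCC[C@@H:1]21`

Each of the two reactions drawn here, read from left to right, is a 1,3-dipolar cycloaddition of a nitrone to an alkyne.

One group separates the two drawings: the hydroxymethyl member has a hydroxymethyl group on C5, and the ethyl member has an ethyl group there. The nitrone is the same molecule in both reactions: a six-membered ring of five carbons and N9, with a double bond between C1 and N9. N9 carries a formal positive charge, O6 is bonded to N9 and carries a formal negative charge, and C1 bears one hydrogen. Each alkyne has its triple bond between C4 and C5, and C4 carries a methyl group. Two new bonds form in each reaction: C1-C5 joins the ring carbon of the nitrone to one alkyne carbon, and O6-C4 joins the nitrone oxygen to the other. C1-N9 drops to a single bond, and C5-C4 becomes a double bond. The changed group stands directly on a reacting atom, C5, at one end of the new C1-C5 bond. Each product has a new five-membered ring of O6, N9, C1, C5 and C4, fused to the six-membered ring through C1-N9. In that new ring, C4 holds the methyl group and C5 holds the changed group.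

One set of geometries, from B3LYP-D3(BJ)/def2-SVP, serves both kinds of energy, and the harmonic frequencies come from there too; no lower barrier is named where the two lie within 1.0 kcal/mol; both members' barriers are counted from the separated molecules; the level and the medium stay the same throughout: B3LYP-D3(BJ)/def2-SVP, in the gas phase; the free energies are for 298.15 K, each molecule taken as an ideal gas at 1 atm; from two separated molecules a barrier in free energy also counts the free motion that is lost when the two move as one at the saddle point, which the electronic energy leaves out.

In electronic energy the calculation gives 6.3 kcal/mol for the hydroxymethyl member and 6.8 kcal/mol for the ethyl member, a gap of 0.5 kcal/mol: too close to call.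

The barriers in free energy are 22.1 kcal/mol for the hydroxymethyl member and 23.3 kcal/mol for the ethyl member, a gap of 1.2 kcal/mol with the hydroxymethyl member as the lower.

With the change of the kind of energy the hydroxymethyl member's barrier moves by +15.8 kcal/mol and the ethyl member's by +16.5 kcal/mol; the gap between the two, counted as the ethyl member's barrier less the hydroxymethyl member's, changes from +0.5 kcal/mol to +1.2 kcal/mol, by 0.7 kcal/mol.

Across 264 counted pairs of 272 reactions in this class, the sizes of the moves have these medians: 13.4 kcal/mol for a barrier, 0.5 kcal/mol for a gap; for eight of ten gaps the move is 0.9 kcal/mol or less; 181 of the pairs have a gap that is called in electronic energy: in free energy the order is kept in 162 of these, turned round in none and too close to call in 19; this pair is among those counted.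

Should a further pair of this class come up, the estimate of the gap in free energy is the gap in electronic energy, to within 0.9 kcal/mol in eight cases of ten; a barrier by itself moves by 13.4 kcal/mol in the median, at least twice as far as a gap (0.5 kcal/mol); the 0.9 kcal/mol comes from the spread of the gaps' moves and holds nothing of the error of the harmonic treatment.

This pair's own move of the gap, 0.7 kcal/mol, lies within the 0.9 kcal/mol of eight in ten; too close to call in electronic energy, the pair's order is called in free energy: the hydroxymethyl member has the lower barrier.

How often such an estimate holds was counted on some computed cases of the class; for further cases it may hold less often.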